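As drawn in `COC(=O)[C:4](S(C)(=O)=O)=[N+:1]=[N-:7].Br[C:3]#[CH:9]>>COC(=O)[C@:4]1(S(C)(=O)=O)[N:1]=[N:7][CH:9]=[C:3]1Br`, the diazo carbon C4 bears an ester group and a methylsulfonyl group, the alkyne carbon C3 bears a bromine atom, and the alkyne carbon C9 bears a hydrogen atom. Two bonds form, C4-C3 and N7-C9, and the atoms C4, N1, N7, C9 and C3 make up a five-membered ring in the product. C4-N1 drops to a single bond, and C3-C9 and N1-N7 are drawn as double bonds in the product. The step drawn here, read from left to right, is a 1,3-dipolar cycloaddition of a diazo compound to an alkyne. At the saddle point the reacting atoms form a ring of five atoms, and the non-reacting carbonyl group on C4 is s-trans, its oxygen on the side of its bond to C4 away from the double bond C4-N1.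

How high is the barrier of this step, and what becomes of that figure when the kind of energy, the level of theory or the continuum medium is changed? Here the level is ωB97M-V/def2-TZVP//B3LYP-D3(BJ)/def2-SVP in the gas phase, energies are told in electronic energy and a barrier is measured from the separated molecules, save where something else is named. On this footing the calculation finds a 22.6 kcal/mol barrier at ωB97M-V/def2-TZVP//B3LYP-D3(BJ)/def2-SVP in the gas phase, in electronic energy, above the separated molecules. Zero-point energy comes in next, with a 23.0 kcal/mol barrier at ωB97M-V/def2-TZVP//B3LYP-D3(BJ)/def2-SVP in the gas phase, in electronic energy with zero-point energy, above the separated molecules. Enthalpy places the saddle point at a 22.5 kcal/mol barrier at ωB97M-V/def2-TZVP//B3LYP-D3(BJ)/def2-SVP in the gas phase, in enthalpy, above the separated molecules. The free energy of activation is the free energy of the saddle point minus that of the reactants, at a stated temperature and standard state. The harmonic treatment yields a 34.4 kcal/mol barrier at ωB97M-V/def2-TZVP//B3LYP-D3(BJ)/def2-SVP in the gas phase, in free energy (harmonic, 1 atm), above the separated molecules. Treating the low modes after Grimme yields a 35.1 kcal/mol barrier at ωB97M-V/def2-TZVP//B3LYP-D3(BJ)/def2-SVP in the gas phase, in free energy (low modes after Grimme, 1 atm), above the separated molecules. The other standard state brings a 32.5 kcal/mol barrier at ωB97M-V/def2-TZVP//B3LYP-D3(BJ)/def2-SVP in the gas phase, in free energy (harmonic, 1 M), above the separated molecules. With the low modes after Grimme, it brings a 33.2 kcal/mol barrier at ωB97M-V/def2-TZVP//B3LYP-D3(BJ)/def2-SVP in the gas phase, in free energy (low modes after Grimme, 1 M), above the separated molecules.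

The geometries can also be kept while the level of theory is exchanged. One set of structures, the saddle point and the minima on both sides as optimised at B3LYP-D3(BJ)/def2-SVP, gives a barrier in electronic energy above the separated molecules in the gas phase of 16.1 kcal/mol at B3LYP-D3(BJ)/def2-SVP, 20.1 kcal/mol at B3LYP-D3(BJ)/def2-TZVP, 20.5 kcal/mol at M06-2X/6-31G(d), 25.6 kcal/mol at ωB97X-D/def2-TZVP and 22.6 kcal/mol at ωB97M-V/def2-TZVP. The comparison with the level of the geometries runs in three parts. First, from B3LYP-D3(BJ)/def2-SVP to B3LYP-D3(BJ)/def2-TZVP//B3LYP-D3(BJ)/def2-SVP the barrier, counted from the separated molecules, rises by 4.0 kcal/mol; both barriers are in electronic energy in the gas phase. Second, from B3LYP-D3(BJ)/def2-SVP to M06-2X/6-31G(d)//B3LYP-D3(BJ)/def2-SVP the barrier, counted from the separated molecules, rises by 4.4 kcal/mol; both barriers are in electronic energy in the gas phase. Third, from B3LYP-D3(BJ)/def2-SVP to ωB97X-D/def2-TZVP//B3LYP-D3(BJ)/def2-SVP the barrier, counted from the separated molecules, rises by 9.5 kcal/mol; both barriers are in electronic energy in the gas phase.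

Continuum media come last. Going from the gas phase to a conductor-like polarizable continuum model of acetonitrile at B3LYP-D3(BJ)/def2-SVP, in electronic energy, raises the barrier, counted from the separated molecules, by 2.4 kcal/mol. Going from the gas phase to a conductor-like polarizable continuum model of toluene at B3LYP-D3(BJ)/def2-SVP, in electronic energy, raises the barrier, counted from the separated molecules, by 1.3 kcal/mol. Going from the gas phase to the SMD (solvation model based on density) continuum model of toluene at B3LYP-D3(BJ)/def2-SVP, in electronic energy, moves the barrier, counted from the separated molecules, by 0.2 kcal/mol: the two values count as about the same.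

Where does the step lead? The path has a -40.8 kcal/mol reaction energy at B3LYP-D3(BJ)/def2-SVP in the gas phase, in electronic energy, between the minima at the two ends of the path. The step has a -40.4 kcal/mol reaction energy at ωB97M-V/def2-TZVP//B3LYP-D3(BJ)/def2-SVP in the gas phase, in electronic energy, between the minima at the two ends of the path.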